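At the reactant end of the path, before any bond has started to change, the two molecules are those on the left of the arrow: `O=[N+]([O-])c1ccc([N:5]=[N+:8]=[N-:7])cc1.C[C:4]#[C:2]Br>>C[c:4]1[n:5](-c2ccc([N+](=O)[O-])cc2)[n:8][n:7][c:2]1Br`.

As drawn, from left to right, this step is a 1,3-dipolar cycloaddition of an azide to an alkyne.

The azide is a chain of three nitrogen atoms attached to a benzene ring. N5 is the atom bonded to the ring, N8 is the central atom with a formal positive charge, and N7 is the terminal atom with a formal negative charge. The benzene ring has six carbons and carries a nitro group para to N5. That nitro group is drawn with a formal positive charge on its nitrogen and a formal negative charge on one oxygen. The alkyne is a bromopropyne. Its triple bond joins C4 and C2; C4 bears a methyl group, and C2 bears a bromine atom. Neither alkyne carbon carries a hydrogen.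

Between the two ends of the path, two new bonds are drawn. N5-C4 forms, linking the nitrogen that bears the nitrophenyl group to the carbon that bears the methyl group. N7-C2 forms, linking the terminal nitrogen to the carbon that bears the bromine atom. No bond is drawn as breaking, and every atom of both reactants stays in the product. The two new bonds close a ring of five atoms, which runs N5, N8, N7, C2, C4 and back to N5. The product is the triazole `C[c:4]1[c:2](Br)[n:7][n:8][n:5]1-c1ccc([N+](=O)[O-])cc1`. In it, C4 keeps its methyl group and stands next to N5, which keeps the nitrophenyl group, so these two groups are on neighbouring ring atoms. C2 keeps its bromine atom and stands between N7 and C4. C4-C2 is a triple bond in the alkyne and a ring bond in the product, and N8-N7, which links the central and terminal nitrogens of the azide, is likewise a ring bond in the product. How far have N5-C4 and N7-C2 come at the saddle point of this step?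

At B3LYP-D3(BJ)/def2-SVP in the gas phase: electronic energies, counted from the complex of the two partners; a bond's progress is the share made of its change in Wiberg bond order between the path's two ends. 22.8 kcal/mol is the barrier, -64.0 kcal/mol the reaction energy. At the saddle point N5-C4 measures 2.31 Å (bond order 0.22) and N7-C2 measures 2.12 Å (bond order 0.31). At the saddle point the two forming bonds have come 21% of their way on the mean; its class, 204 steps computed alike, has a median of 22%, with eight of ten from 21% to 24%: this step lies at the lower edge of that span, within a point of its end. Of these steps the half with a reaction energy of -66.6 kcal/mol or under has its saddle points at a median of 21%, the other half at 22%: within a point of each other: in this class the two halves do not part; this step is of the less downhill half. Its class beside two others computed alike, in the order of their median reaction energies; each gives that median and the median of how far the bonds have come at the saddle points: this step's class, 204 steps: -66.6 kcal/mol, 22%; a Chapman rearrangement, 144 steps: -18.8 kcal/mol, 46%; a sulfoxide syn elimination, 70 steps: +1.4 kcal/mol, 50%. Eight of ten or more of the steps of this step's class keep within 2 points of its median; allow for as much on a next step of the class. At the more reliable ωB97M-V/def2-TZVP the median reaction energy for the sulfoxide syn elimination would be about +10 kcal/mol in place of +1.4 kcal/mol.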